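Start with the groups at the reacting atoms of the step as drawn: `CC/[CH:4]=[N+:6](/C)[CH2-:2].C[CH:9]=[CH2:8]>>CC[C@H:4]1[N:6](C)[CH2:2][CH2:8][C@@H:9]1C`. The step drawn here, read from left to right, is a 1,3-dipolar cycloaddition of an azomethine ylide to an alkene. What sits on the ylide? C4 carries an ethyl group and one hydrogen and is double-bonded to N6, which bears a methyl group and the formal positive charge. C2 is a methylene carbon on N6 with the formal negative charge. And the alkene? You are looking at propene: C9 carries a methyl group and one hydrogen, and C8 is its methylene end. On the product side you find one neutral molecule, a saturated ring of five atoms: C4, N6, C2, C8 and C9. Which bonds are new? C4-C9 forms and C2-C8 forms. What is lost? The double bond C4-N6 drops to a single bond, and the double bond C9-C8 drops to a single bond. C4 and C9 are drawn as stereocentres in the product. Only the level of the energy changes: the geometries are those of B3LYP-D3(BJ)/def2-SVP; by reaction energy is meant the difference between the separate, relaxed molecules of the two sides; electronic energies in the gas phase are used throughout. This step's reaction energy is -67.4 kcal/mol at M06-2X/def2-TZVP and -71.3 kcal/mol at ωB97M-V/def2-TZVP, a shift of -3.9 kcal/mol. In this class, with 449 steps counted, the median shift is -4.5 kcal/mol and eight of ten fall between -5.3 kcal/mol and -3.6 kcal/mol; among those counted, this step lies inside that span. For a further step in this class, the class's rule gives its reaction energy at ωB97M-V/def2-TZVP as the one at M06-2X/def2-TZVP less 4.5 kcal/mol; the margin is 0.9 kcal/mol, as far as that span reaches from the median; such a margin covers the move from one level to the other and says nothing of the error left at the second. For this step the rule yields -67.4 kcal/mol less 4.5 kcal/mol, that is -71.9 kcal/mol; at ωB97M-V/def2-TZVP the calculation gives -71.3 kcal/mol, 0.6 kcal/mol away, inside the margin.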